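The bonds to be made and broken are those of the labelled reaction `C=C/[CH:9]=[N+:7](/C)[O-:1].CN(C)[C:6]#[N:4]>>C=C[C@H:9]1[N:7](C)[O:1][C:6](N(C)C)=[N:4]1`. As drawn, from left to right, this step is a 1,3-dipolar cycloaddition of a nitrone to a nitrile. Two bonds have to be made, C9-N4 and O1-C6, and as drawn no pair of bonded atoms comes apart. C9-N7 drops to a single bond, and N4-C6 drops to a double bond. The nitrone `C=C/[CH:9]=[N+:7](/C)[O-:1]` is an open chain whose reacting atoms run C9, N7, O1. C9 is double-bonded to N7; N7 carries a formal positive charge and a methyl group; O1, bound to N7 alone, carries a formal negative charge. C9 also bears one hydrogen and a vinyl group, and the carbon-carbon double bond of that vinyl group is drawn the same on both sides of the reaction. The nitrile `CN(C)[C:6]#[N:4]` is dimethylcyanamide. Its terminal atom N4 is triple-bonded to C6, and C6 bears a dimethylamino group. That group and the methyl group on N7 take part in no bond change as drawn. The new C9-N4 bond joins the carbon end of the nitrone to the nitrogen end of the nitrile, and the new O1-C6 bond joins the oxygen end of the nitrone to the carbon end of the nitrile. In the product `C=C[C@H:9]1[N:7](C)[O:1][C:6](N(C)C)=[N:4]1` these two new bonds close a five-membered ring of O1, C6, N4, C9 and N7, and the formal charges are gone. C9 is now a stereocentre bearing hydrogen, the vinyl group, N4 and N7, while C6 bears O1, the dimethylamino group and a double bond to N4. Both barriers count from the separated molecules, at B3LYP-D3(BJ)/def2-SVP, with geometries and harmonic frequencies of that level, as ideal gases at 298.15 K and 1 atm each; in this class two molecules meet at the saddle point. A Gibbs free energy of activation adds to the electronic barrier the changes in zero-point energy, thermal enthalpy and, times minus the temperature, entropy. This reaction's barrier: 10.0 kcal/mol in electronic energy, 24.1 kcal/mol in free energy; the correction is +14.1 kcal/mol. By itself the entropy term is +13.4 kcal/mol: two molecules that moved freely are one unit at the saddle point, and that motion is now vibration. 49 reactions counted for the class: a median correction of +14.1 kcal/mol, four in five between +13.5 kcal/mol and +14.8 kcal/mol; here it lies inside that range. Adding 14.1 kcal/mol to the electronic barrier of each of these reactions gave the one in free energy to within 0.7 kcal/mol in at least four cases in five: the margin to keep. Here: 24.1 kcal/mol by the sum, 24.1 kcal/mol by the calculation: 0.0 kcal/mol apart, inside the margin.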